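`CN[CH:4]=[O:3].C[CH2:8][NH:2][NH2:6]`

Note to self: one step, two molecules in, two out. On the carbonyl side, C4 carries a hydrogen and the nitrogen of a methylamino group, and it is double-bonded to O3. On the other side, C8 is the methylene end of an ethyl group, and it sits on N2. N2 carries one hydrogen and is bonded to N6. N6 carries two hydrogens, and H6 is one of them. The step as drawn is `CN[CH:4]=[O:3].C[CH2:8][NH:2][NH2:6]>>CN[CH:4]([OH:3])[CH2:8]C.[H]/[N:6]=[N:2]/[H]`.

Reading that off: the ethyl group moves whole from N2 to C4, and H6 moves from N6 to O3. C8-C4 and H6-O3 form, C8-N2 and N6-H6 break, so two bonds form and two break. N2-N6 rises to a double bond, and C4-O3 drops to a single bond. The nitrogen pair leaves as `[H]/[N:6]=[N:2]/[H]`, with one hydrogen on each nitrogen. C4 ends up bonded to four different groups: its hydrogen, the methylamino group, the ethyl group and the hydroxyl group made of O3 and the former H6. The atoms C4, O3, H6, N6, N2 and C8 form a ring of six atoms at the transition state. The methyl on the amino nitrogen and the methyl end of the ethyl group stand outside that ring.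

From these structures the forecaster mistook the step for a group transfer of the ene type run in reverse, though it is a double group transfer from one molecule to the other. The forecaster reasoned that a saturated carbon would be a hard group to move. It expected C8 to overlap poorly with C4 while being pried off N2. The forecaster argued that a carbon could not bridge two centres as a hydrogen could. It also thought the methylamino group would make C4 a poor acceptor. The barrier should then lie well above what hydrogen-transfer steps of the ene type need. For the sequence, the forecaster pictured the light H6 reaching the basic O3 first. It thought this transfer would push electron density toward C8-N2. Only then would the heavy C8 detach from N2 and settle onto C4. The transition state should then be late, and the forecaster judged that the strong asynchrony would make the path run in two stages.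

Now the path itself. Ground rules for these notes: the level is B3LYP-D3(BJ)/def2-SVP in the gas phase and the energies are given in electronic energy, unless something else is named; a barrier is counted from the complex of the two partners. For the bonds, bond orders are Wiberg bond orders in the IAO basis.

Look at C8 between N2 and C4, and at H6 between N6 and O3. At 51% of the stretch of the path in which the bonds change the electronic energy at B3LYP-D3(BJ)/def2-SVP in the gas phase is 79.3 kcal/mol above the complex of the two partners, with C8-C4 at 2.27 Å (bond order 0.29), H6-O3 at 1.64 Å (0.12), C8-N2 at 2.32 Å (0.46), N6-H6 at 1.05 Å (0.77).

Where is the top of the climb? The transition state comes at 60% of the stretch of the path in which the bonds change. For its height, the calculation gives a barrier of 81.5 kcal/mol in electronic energy above the complex of the two partners at B3LYP-D3(BJ)/def2-SVP in the gas phase. Beside it goes a barrier of 91.3 kcal/mol in electronic energy above the complex of the two partners at ωB97M-V/def2-TZVP//B3LYP-D3(BJ)/def2-SVP in the gas phase. The blind forecast of 52.0 kcal/mol for the barrier in electronic energy above the complex of the two partners at B3LYP-D3(BJ)/def2-SVP in the gas phase came out 29.5 kcal/mol too low. On position, the blind forecast that the transition state would be late does not hold: judged by how far the bond changes have come, the transition state is central.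

Now set the two bonds of the carbon against the two bonds of the hydrogen at that saddle point. At the transition state, C8-N2 is further along than H6-O3, and at the transition state, N6-H6 and H6-O3 are about equally far along.

Which bond moves first along the whole stretch? C8-N2 reaches half of its change at 48% of the stretch of the path in which the bonds change, and H6-O3 reaches half of its change at 71% of that stretch. For the sequence, the blind forecast that H6-O3 would change before C8-N2 along the path does not hold: along the path C8-N2 changes before H6-O3. Along the path N6-H6 lags behind C8-N2, and along the path N6-H6 and H6-O3 change together. The blind forecast that the path would run in two stages does not hold: the path has a single stage.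

Past the top, the same four bonds are worth a second look. At 75% of the stretch of the path in which the bonds change the electronic energy at B3LYP-D3(BJ)/def2-SVP in the gas phase is 69.2 kcal/mol above the complex of the two partners, with C8-C4 at 1.99 Å (bond order 0.77), H6-O3 at 1.11 Å (0.55), C8-N2 at 2.49 Å (0.08), N6-H6 at 1.38 Å (0.34).

At 75% of that stretch the path is not yet at its end: the energy there lies 51.6 kcal/mol above the minimum at the product end of the path. The step as a whole comes with a reaction energy of 17.6 kcal/mol in electronic energy between the minima at the two ends of the path at B3LYP-D3(BJ)/def2-SVP in the gas phase.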